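`CO[C:7]1=[CH:2][C@H:1]2[O:10][C:4](=O)[C@@H:8]1[C:6](Br)=[C:5]2C`

C8-C4 and C1-O10 are the two bonds to break in `CO[C:7]1=[CH:2][C@H:1]2[O:10][C:4](=O)[C@@H:8]1[C:6](Br)=[C:5]2C>>CO[c:7]1[cH:2][cH:1][c:5](C)[c:6](Br)[cH:8]1.O=[C:4]=[O:10]`; which bonds are there to make?

The step drawn here, read from left to right, is a retro-Diels-Alder loss of carbon dioxide from the bicyclic adduct of a 2-pyrone and an alkyne.

What is the reactant? `CO[C:7]1=[CH:2][C@H:1]2[O:10][C:4](=O)[C@@H:8]1[C:6](Br)=[C:5]2C` is a bicycle with bridgeheads C1 and C8, each bearing one hydrogen. Three bridges of two atoms join them: C2 and C7, double-bonded to each other; C5 and C6, also double-bonded to each other; and the ester link of O10 and C4, with O10 on C1 and C4 on C8. C4 also bears a carbonyl oxygen.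

What sits on the bridges? C7 bears the methoxy group, C6 the bromine and C5 the methyl group.

Is any new bond needed? The drawing marks none: C1, C2, C7, C8, C6 and C5 already form a six-membered ring in the reactant.

What is new in the products? In `CO[c:7]1[cH:2][cH:1][c:5](C)[c:6](Br)[cH:8]1` that ring is a benzene ring, and C1 and C8 each bear one hydrogen and no bridge. C4 and O10 depart as `O=[C:4]=[O:10]`. O10-C4 rises to a double bond.

Both barriers count from the reactant at its lowest located minimum, at B3LYP-D3(BJ)/def2-SVP in the gas phase, with geometries and harmonic frequencies of that level; in this class one molecule passes through the saddle point.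

The zero-point energy is the vibrational energy left at absolute zero; the saddle point's share less the starting point's is added to the electronic barrier.

This step has an electronic barrier of 13.7 kcal/mol; with zero-point energy it stands at 11.9 kcal/mol: a correction of -1.8 kcal/mol.

In the 356 steps counted for this class the median correction is -1.7 kcal/mol, four in five from -1.9 kcal/mol to -1.5 kcal/mol; this step's correction lies inside that range.

To estimate a further step of this class, take 1.7 kcal/mol off its electronic barrier and expect to be within 0.2 kcal/mol, as for at least four in five counted steps.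

On this step the rule predicts 12.0 kcal/mol, the calculation finds 11.9 kcal/mol, 0.1 kcal/mol away, inside the margin.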